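The ring in which the bonds change has five atoms, and the labels of `CC(=O)[CH:2]=[N+:4]=[N-:5].CCOC(=O)[C:3]#[CH:1]>>CCOC(=O)[C:3]1=[CH:1][N:5]=[N:4][C@@H:2]1C(C)=O` name them. C2, N4 and N5 belong to the diazo compound `CC(=O)[CH:2]=[N+:4]=[N-:5]`, where C2 carries the acetyl group. C1 and C3 belong to the alkyne `[CH:1]#[C:3]C(=O)OCC`, where C3 carries the ester group and C1 its hydrogen. C2-C3 and N5-C1 form, closing the ring. C2-N4 drops to a single bond. C3-C1, drawn triple in the alkyne, stands double in the product. As drawn, from left to right, this step is a 1,3-dipolar cycloaddition of a diazo compound to an alkyne.

How high is the saddle point of this step? Which kind of energy stands behind that height, and from which starting point is it counted? Unless the sentence names something else, read every energy as electronic energy at ωB97M-V/def2-TZVP on geometries from B3LYP-D3(BJ)/def2-SVP in the gas phase and every barrier as measured from the separated molecules. On this convention the calculation places the saddle point at a 14.5 kcal/mol barrier at ωB97M-V/def2-TZVP//B3LYP-D3(BJ)/def2-SVP in the gas phase, in electronic energy, above the separated molecules.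

With zero-point energy included, the step has a 15.3 kcal/mol barrier at ωB97M-V/def2-TZVP//B3LYP-D3(BJ)/def2-SVP in the gas phase, in electronic energy with zero-point energy, above the separated molecules. In enthalpy the climb comes out as a 15.0 kcal/mol barrier at ωB97M-V/def2-TZVP//B3LYP-D3(BJ)/def2-SVP in the gas phase, in enthalpy, above the separated molecules. Free energy opens a new question, with its treatment of vibrations and its standard state. The harmonic treatment gives a 27.3 kcal/mol barrier at ωB97M-V/def2-TZVP//B3LYP-D3(BJ)/def2-SVP in the gas phase, in free energy (harmonic, 1 atm), above the separated molecules. The barrier, counted from the separated molecules, rises by 12.8 kcal/mol when free energy (harmonic, 1 atm) takes the place of electronic energy at B3LYP-D3(BJ)/def2-SVP in the gas phase. The treatment of low modes after Grimme places the entropy of each vibration between that of a harmonic oscillator and that of a free rotor, the softer the vibration the closer to the rotor, and it leaves zero-point energy and enthalpy harmonic. With those low modes the saddle point carries a 28.7 kcal/mol barrier at ωB97M-V/def2-TZVP//B3LYP-D3(BJ)/def2-SVP in the gas phase, in free energy (low modes after Grimme, 1 atm), above the separated molecules. Under the other standard state the harmonic treatment yields a 25.4 kcal/mol barrier at ωB97M-V/def2-TZVP//B3LYP-D3(BJ)/def2-SVP in the gas phase, in free energy (harmonic, 1 M), above the separated molecules. The low-mode treatment under that same standard state yields a 26.8 kcal/mol barrier at ωB97M-V/def2-TZVP//B3LYP-D3(BJ)/def2-SVP in the gas phase, in free energy (low modes after Grimme, 1 M), above the separated molecules.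

From where is the barrier counted? The two partners also form a complex, and that minimum offers a second starting point. Counted from it, the saddle point has a 20.5 kcal/mol barrier at ωB97M-V/def2-TZVP//B3LYP-D3(BJ)/def2-SVP in the gas phase, in electronic energy, above the complex of the two partners. In free energy with the same low modes and standard state, the complex gives a 21.7 kcal/mol barrier at ωB97M-V/def2-TZVP//B3LYP-D3(BJ)/def2-SVP in the gas phase, in free energy (low modes after Grimme, 1 M), above the complex of the two partners. The two starting points can be set side by side. Counted from the complex of the two partners the barrier in electronic energy at B3LYP-D3(BJ)/def2-SVP in the gas phase is 9.5 kcal/mol higher than counted from the separated molecules. The depth of the complex is no sharp number here: in a double-zeta basis close partners borrow each other's basis functions, and that lowers both the complex and the transition state by a few kcal/mol against the separated molecules.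

Where does the step lead? The path ends with a -41.4 kcal/mol reaction energy at B3LYP-D3(BJ)/def2-SVP in the gas phase, in electronic energy, between the minima at the two ends of the path. Beside it stands a -47.1 kcal/mol reaction energy at ωB97M-V/def2-TZVP//B3LYP-D3(BJ)/def2-SVP in the gas phase, in electronic energy, between the minima at the two ends of the path.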